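Here is the problem as it is set. Take the rearrangement `[H]/N=[C:1](/C)[C:8](=C)/[N:3]=[N:7]/N>>[H]/N=[C:1](/C)[N:7](N)[N:3]=[C:8]=C`, in which one molecule gives one molecule. How high is the barrier, and what is the reaction energy? For the convention of the answer: the level is B3LYP-D3/TZVP in the gas phase and the energies are given in electronic energy, unless something else is named; a barrier is counted from the reactant as the data set optimised it on its own. The energies are the RGD1 data set's own, at B3LYP-D3/TZVP; the set assigned the saddle point to this reaction with a trained classifier and reports no path followed from it at a DFT level; bond orders and charges are ours, at B3LYP-D3(BJ)/def2-SVP on the data set's geometries.

The solution begins with the drawn structures. In the reactant, C1 is the imine carbon that carries a methyl group, and it is bonded to C8. C8 also carries a terminal methylene group and is bonded to N3. N3 is double-bonded to N7, and N7 bears an amino group. In the product, C1 sits on N7, and C8 stands in the middle of a cumulated unit between N3 and the methylene carbon. Two bonds are exchanged between these pictures: C1-N7 forms and C8-C1 breaks. As drawn, C8-N3 rises to a double bond and N3-N7 drops to a single bond. The reacting atoms C1, C8, N3 and N7 make a ring of four at the saddle point, so the imine carbon has to hold on to both ends of a three-atom unit at once.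

What does that ring cost, and how long are its two partial bonds? The forecaster reasoned that a four-membered arrangement gives poor orbital overlap for a migrating carbon that has no lone pair to bridge with, so that the barrier should be high. It thought that the imino nitrogen could steady positive character on C1, and that the amino group should make N7 nucleophilic enough to take something off that cost. The forecaster pictured both partial bonds as long. It expected the new bond to N7 to be the slightly shorter of the two, because it judged the nitrogen end to be the more nucleophilic partner.

For the geometry, the calculation gives lengths of 1.86 Å for C1-N7 and 2.02 Å for C8-C1 at the transition state. On the new bond: the forecast of 2.05 Å for C1-N7 was 0.19 Å too long. On the bond to C8: the forecast of 2.12 Å for C8-C1 was 0.10 Å too long, which counts as a hit.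

The next question is how much bonding is left in the ring at that geometry. For the terms used: the charges are IAO charges and the bond orders are of Wiberg's kind, in the IAO basis, at B3LYP-D3(BJ)/def2-SVP on the data set's geometries. The calculation gives a C1-N7 bond order of 0.51 at the transition state and a C8-C1 bond order of 0.40. The two bonds that only change their order show a C8-N3 bond order of 1.57 and an N3-N7 bond order of 1.26. On how far the exchange has come: on average the two forming and breaking bonds stand at 55% of their change in bond order, and the transition state is central. For the changing bonds as a set the calculation gives a synchronicity of 0.91 at the transition state. The migrating carbon carries 0.18 e on C1 at the transition state, and its new partner has -0.01 e on N7.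

Now the height of the saddle point. The calculation gives a 74.3 kcal/mol barrier in electronic energy at B3LYP-D3/TZVP in the gas phase (above the reactant as the data set optimised it on its own). On the barrier: the blind forecast of 42.0 kcal/mol for the barrier in electronic energy at B3LYP-D3/TZVP in the gas phase (above the reactant as the data set optimised it on its own) was 32.3 kcal/mol too low.

Last comes the balance between the two sides. The calculation gives a 14.3 kcal/mol reaction energy in electronic energy at B3LYP-D3/TZVP in the gas phase (between the molecules of the two sides, each as the data set optimised it on its own). For the way back it gives a reverse barrier of 60.0 kcal/mol in electronic energy at B3LYP-D3/TZVP in the gas phase (above the product as the data set optimised it on its own).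

In short: a barrier of 74.3 kcal/mol in electronic energy at B3LYP-D3/TZVP in the gas phase (above the reactant as the data set optimised it on its own); a reaction energy of 14.3 kcal/mol in electronic energy at B3LYP-D3/TZVP in the gas phase (between the molecules of the two sides, each as the data set optimised it on its own).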